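`COc1ccc([C:3]2=[CH:6][S:9][C@@H:8]2C)cc1>>COc1ccc(/[C:3]([CH:6]=[S:9])=[CH:8]\C)cc1`

`C[C@H:8]1[S:9][CH:6]=[C:3]1OC(F)(F)F>>C/[CH:8]=[C:3](\OC(F)(F)F)[CH:6]=[S:9]`

One class holds both reactions shown: taken from left to right as drawn, either one is a four-electron ring opening of a 2H-thiete.

One thing differs between the two: the group on C3, a substituted benzene ring in the 4-methoxyphenyl member and a fluorinated ether group in the trifluoromethoxy member. Left-hand side, both members: a four-membered ring of one sulfur and three carbons, holding one carbon-carbon double bond. Going round it: C3, C6, S9, C8, then back to C3, with the double bond between C3 and C6. Right-hand side, both members: an open chain with no thiete ring left, a thioaldehyde with C6 as its carbon and S9 as its sulfur, plus an alkene between C3 and C8.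

The bond changes read the same for both. S9-C8 breaks. S9-C6 rises to a double bond, C3-C8 rises to a double bond, and C6-C3 drops to a single bond. No pair of atoms unbonded on the left is bonded on the right.

The changed group sits on C3 on both sides, directly on an atom whose bonds change. In the 4-methoxyphenyl member, a ring carbon of the group is bonded to C3; in the trifluoromethoxy member, an oxygen is. C8, one end of the broken bond, is next to C3, and S9, the other end, is two bonds from it.

Either member's reaction energy is a difference between the reactant and the product, each at its lowest located minimum: right-hand side less left-hand side; the four reaction energies are electronic energies, computed for the gas phase; lower means more negative or less positive, and a lower member is named only where the two differ by more than 1.0 kcal/mol; the same structures, those optimised at B3LYP-D3(BJ)/def2-SVP, are used at both levels.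

The reaction energies at M06-2X/def2-TZVP are -0.6 kcal/mol (the 4-methoxyphenyl member) and -4.2 kcal/mol (the trifluoromethoxy member): a difference of 3.6 kcal/mol, and the trifluoromethoxy member lies lower.

Taken at ωB97M-V/def2-TZVP, the reaction energy is -0.1 kcal/mol in the 4-methoxyphenyl member's case and -2.8 kcal/mol in the trifluoromethoxy member's; the two differ by 2.7 kcal/mol, with the trifluoromethoxy member the lower.

Run the trifluoromethoxy member's reaction forwards and the 4-methoxyphenyl member's backwards, on paper: the energy of that exchange is the trifluoromethoxy member's reaction energy less the 4-methoxyphenyl member's.

The shifts from M06-2X/def2-TZVP to ωB97M-V/def2-TZVP are +0.5 kcal/mol (the 4-methoxyphenyl member) and +1.4 kcal/mol (the trifluoromethoxy member); the difference reads -3.6 kcal/mol at M06-2X/def2-TZVP and -2.7 kcal/mol at ωB97M-V/def2-TZVP and so changes by 0.9 kcal/mol.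

Within the class (120 counted pairs from 97 reactions), a pair's difference changes by a median of 0.4 kcal/mol, against 1.4 kcal/mol for a reaction energy alone, both as sizes; in eight pairs out of ten the change is 0.7 kcal/mol or less; for the 87 pairs that can be ranked at M06-2X/def2-TZVP, the ranking at ωB97M-V/def2-TZVP is the same in 84, reversed in none and too close to call in 3; this pair was itself counted for the class.

For one more pair from the class, take the difference at ωB97M-V/def2-TZVP to be its value at M06-2X/def2-TZVP: within 0.7 kcal/mol of that value eight times out of ten; the ranking is kept in 84 of 87 ranked pairs; single reaction energies are shifted at least twice as much, 1.4 kcal/mol against 0.4 kcal/mol in the median; the accuracy of either level is not what these counts test.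

Carried over unchanged, this pair's difference would be off by 0.9 kcal/mol, outside the 0.7 kcal/mol allowed; and the trifluoromethoxy member keeps the lower reaction energy from M06-2X/def2-TZVP to ωB97M-V/def2-TZVP.

How often such an estimate holds was counted on some computed cases of the class; for further cases it may hold less often.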